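Look first at which groups sit on the reacting atoms in the drawing: `C[C:1](=O)[O:6]/[C:7](C)=[CH:4]\[C:9](c1ccc(Br)cc1)=[O:5]>>C[C:1](=O)[O:5]/[C:9](c1ccc(Br)cc1)=[CH:4]\[C:7](C)=[O:6]`. What do you see? C1 is the carbonyl carbon of an acetyl group, and it is bonded to O6. O6 sits on C7, which also bears a methyl group and is double-bonded to C4. C4 carries one hydrogen and is joined to C9, and C9 bears the bromophenyl ring and the carbonyl oxygen O5.

Now compare the two sides. O5-C1 forms and O6-C1 breaks. Along the chain, C7-O6 rises to a double bond, C4-C7 drops to a single bond, C9-C4 rises to a double bond and O5-C9 drops to a single bond.

As drawn, from left to right, this step is a 1,5-shift of an acyl group between the two oxygens of an enol ester of a 1,3-dicarbonyl compound.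

How hard should that be? The forecaster pictured O5 attacking C1 as the bond from C1 to O6 stretches. The forecaster judged C1 a reasonable electrophile and O5 a weak nucleophile. The forecaster expected the ring closure to be geometrically comfortable in the cis arrangement drawn. The bromoaryl group on C9 should reduce the nucleophilicity of O5 slightly, and the conjugated framework should keep the transition state flat and well organized.

And the balance between the two ends? The forecaster reasoned that both isomers are conjugated throughout. It argued that an aryl ring on a ketone should be worth a little more than the same ring on an enol ester double bond. The forecaster expected the rearrangement to run slightly uphill.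

Now to the calculation. Barriers are counted from the minimum at the reactant end of the path; unless something else is named they are given in electronic energy, in the gas phase, at ωB97M-V/def2-TZVP//B3LYP-D3(BJ)/def2-SVP. How high is the climb, then? The calculation gives a 13.8 kcal/mol barrier in electronic energy above the minimum at the reactant end of the path at ωB97M-V/def2-TZVP//B3LYP-D3(BJ)/def2-SVP in the gas phase. The blind forecast of 31.0 kcal/mol for the barrier in electronic energy above the minimum at the reactant end of the path at ωB97M-V/def2-TZVP//B3LYP-D3(BJ)/def2-SVP in the gas phase lies 17.2 kcal/mol over the calculated value.

But which barrier do you mean? Include the zero-point energy and you have a 13.1 kcal/mol barrier in electronic energy with zero-point energy above the minimum at the reactant end of the path at ωB97M-V/def2-TZVP//B3LYP-D3(BJ)/def2-SVP in the gas phase.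

The enthalpy of activation is the enthalpy difference between the saddle point and the reactant minimum, with the vibrational and thermal terms included. For this step, you get a 12.6 kcal/mol barrier in enthalpy above the minimum at the reactant end of the path at ωB97M-V/def2-TZVP//B3LYP-D3(BJ)/def2-SVP in the gas phase.

What about free energy? The harmonic treatment gives a 15.0 kcal/mol barrier in free energy (harmonic, 1 atm) above the minimum at the reactant end of the path at ωB97M-V/def2-TZVP//B3LYP-D3(BJ)/def2-SVP in the gas phase. Treat the low modes after Grimme and you reach a 14.2 kcal/mol barrier in free energy (low modes after Grimme, 1 atm) above the minimum at the reactant end of the path at ωB97M-V/def2-TZVP//B3LYP-D3(BJ)/def2-SVP in the gas phase. Change the standard state and the harmonic treatment gives a 15.0 kcal/mol barrier in free energy (harmonic, 1 M) above the minimum at the reactant end of the path at ωB97M-V/def2-TZVP//B3LYP-D3(BJ)/def2-SVP in the gas phase. The Grimme treatment then gives a 14.2 kcal/mol barrier in free energy (low modes after Grimme, 1 M) above the minimum at the reactant end of the path at ωB97M-V/def2-TZVP//B3LYP-D3(BJ)/def2-SVP in the gas phase.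

Next, what does the method do? Keeping the structures of the saddle point and of the minima on both sides as B3LYP-D3(BJ)/def2-SVP gave them, the barrier in electronic energy above the minimum at the reactant end of the path in the gas phase is 12.0 kcal/mol at B3LYP-D3(BJ)/def2-SVP, 11.4 kcal/mol at B3LYP-D3(BJ)/6-31G(d), 15.7 kcal/mol at M06-2X/6-31G(d), 11.4 kcal/mol at PBE0-D3(BJ)/def2-TZVP and 13.8 kcal/mol at ωB97M-V/def2-TZVP. Take the changes one at a time. Going from B3LYP-D3(BJ)/def2-SVP to B3LYP-D3(BJ)/6-31G(d)//B3LYP-D3(BJ)/def2-SVP, in electronic energy in the gas phase, moves the barrier, counted from the minimum at the reactant end of the path, by 0.5 kcal/mol, which counts as about the same. Then, going from B3LYP-D3(BJ)/def2-SVP to M06-2X/6-31G(d)//B3LYP-D3(BJ)/def2-SVP, in electronic energy in the gas phase, raises the barrier, counted from the minimum at the reactant end of the path, by 3.8 kcal/mol. And finally, going from B3LYP-D3(BJ)/def2-SVP to PBE0-D3(BJ)/def2-TZVP//B3LYP-D3(BJ)/def2-SVP, in electronic energy in the gas phase, moves the barrier, counted from the minimum at the reactant end of the path, by 0.6 kcal/mol, which counts as about the same.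

What does a continuum medium do to the barrier? Going from the gas phase to a conductor-like polarizable continuum model of acetonitrile at B3LYP-D3(BJ)/def2-SVP, in electronic energy, moves the barrier, counted from the minimum at the reactant end of the path, by 0.3 kcal/mol, which counts as about the same, and going from the gas phase to the SMD (solvation model based on density) continuum model of acetonitrile at B3LYP-D3(BJ)/def2-SVP, in electronic energy, moves the barrier, counted from the minimum at the reactant end of the path, by 0.1 kcal/mol, which counts as about the same. Then, going from the gas phase to a conductor-like polarizable continuum model of toluene at B3LYP-D3(BJ)/def2-SVP, in electronic energy, moves the barrier, counted from the minimum at the reactant end of the path, by 0.2 kcal/mol, which counts as about the same, and going from the gas phase to the SMD (solvation model based on density) continuum model of toluene at B3LYP-D3(BJ)/def2-SVP, in electronic energy, moves the barrier, counted from the minimum at the reactant end of the path, by 0.2 kcal/mol, which counts as about the same.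

Where does the step lead? The path ends with a 0.4 kcal/mol reaction energy in electronic energy between the minima at the two ends of the path at ωB97M-V/def2-TZVP//B3LYP-D3(BJ)/def2-SVP in the gas phase. The same minima show a 0.3 kcal/mol reaction energy in electronic energy between the minima at the two ends of the path at B3LYP-D3(BJ)/def2-SVP in the gas phase. The blind forecast of 1.5 kcal/mol for the reaction energy in electronic energy between the minima at the two ends of the path at ωB97M-V/def2-TZVP//B3LYP-D3(BJ)/def2-SVP in the gas phase lies 1.1 kcal/mol over the calculated value and counts as a hit.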